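`CC[C:3]#[N+:5][CH2-:6].CC[C:1]#[CH:9]>>CC[C:3]1=[N:5][CH2:6][CH:9]=[C:1]1CC`

`CC[C:3]#[N+:5][CH2-:6].Fc1ccc([C:1]#[CH:9])cc1>>CC[C:3]1=[N:5][CH2:6][CH:9]=[C:1]1c1ccc(F)cc1`

The pair shown is made of two reactions of a single class: each time, from left to right as drawn, a 1,3-dipolar cycloaddition of a nitrile ylide to an alkyne.

Same in both reactions: the left-hand side holds the nitrile ylide `CC[C:3]#[N+:5][CH2-:6]`, with an ethyl group on C3 and the methylene end C6 bonded to N5. Its partner on the left is a terminal alkyne, with C9 as the end carbon bearing hydrogen and C1 as the substituted carbon: `CC[C:1]#[CH:9]` in the ethyl member, `Fc1ccc([C:1]#[CH:9])cc1` in the 4-fluorophenyl member. The right-hand side is one molecule, `CC[C:3]1=[N:5][CH2:6][CH:9]=[C:1]1CC` in the ethyl member and `CC[C:3]1=[N:5][CH2:6][CH:9]=[C:1]1c1ccc(F)cc1` in the 4-fluorophenyl member. Its five-membered ring runs C3, N5, C6, C9, C1. Two bonds form in both members: C3-C1 and C6-C9. No bond is gone outright. C1-C9 is a triple bond on the left and a double bond in the ring, and the carbon-nitrogen triple bond of the ylide is a double bond in the ring too, with the formal charges gone. The one group that is changed stands on C1, an atom whose bonds change: an ethyl group in the ethyl member, a 4-fluorophenyl group in the 4-fluorophenyl member. On the left C1 is the alkyne carbon; on the right it is the ring carbon joined to C3. In the 4-fluorophenyl member, an aryl ring carbon is bonded to C1, and the fluorine is further off, at the para position of that ring.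

Only the medium changes; the reaction energies stay electronic and at B3LYP-D3(BJ)/def2-SVP; the same structures, those optimised in the gas phase, are used in both media; a reaction energy is, for both members, the difference between the separate, relaxed molecules of the two sides, left-hand side subtracted from right-hand side; which member has the lower, that is the more negative, reaction energy is said only for differences above 1.0 kcal/mol.

Taken in the gas phase, the reaction energy is -93.3 kcal/mol in the ethyl member's case and -92.0 kcal/mol in the 4-fluorophenyl member's; the difference comes to 1.3 kcal/mol, and the lower value belongs to the ethyl member.

The ethyl member has a reaction energy of -92.5 kcal/mol in a conductor-like polarizable continuum model of toluene, the 4-fluorophenyl member one of -91.5 kcal/mol; neither is named as the lower, since 1.0 kcal/mol is too close to call.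

The difference, the 4-fluorophenyl member's reaction energy less the ethyl member's, is what a formal exchange would cost or give: the 4-fluorophenyl member's reaction forwards together with the ethyl member's backwards.

Between the gas phase and the conductor-like model of toluene the shifts in reaction energy are +0.8 kcal/mol for the ethyl member, +0.5 kcal/mol for the 4-fluorophenyl member; that takes the difference from +1.3 kcal/mol to +1.0 kcal/mol: a change of 0.3 kcal/mol.

For this class the count runs over 330 pairs, which draw on 305 reactions: signs aside, the median is 0.6 kcal/mol for a reaction energy's shift and 0.2 kcal/mol for a difference's change, and 0.3 kcal/mol bounds the change in eight pairs out of ten; for the 193 pairs that can be ranked in the gas phase, the ranking in the conductor-like model of toluene is the same in 183, reversed in none and too close to call in 10; this pair was itself counted for the class.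

On a further pair from this class, the difference in the gas phase is kept as the estimate in the conductor-like model of toluene, with 0.3 kcal/mol either way covering eight cases out of ten; of the 193 ranked pairs the ranking survives in 183; a difference changes by 0.2 kcal/mol in the median, a reaction energy on its own shifts by 0.6 kcal/mol: at least twice as much; the counts compare one setting with the other and give no verdict on the continuum model.

This pair's own difference changes by 0.3 kcal/mol between the two settings, within the rule's 0.3 kcal/mol; the ethyl member lies lower in the gas phase, while in the conductor-like model of toluene no lower member can be named.

How often such an estimate holds was counted on some computed cases of the class; for further cases it may hold less often.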